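The forecaster saw the structures, the bonds that change, the level and the medium. It saw no number of the calculation. I begin where it began, with the step as drawn: `O=[C:6]1[CH2:5][C:7](Cl)=[CH:9][C@H:3](c2ccccc2)[O:2]1>>O=[C:6]=[O:2].Cl[C:7](=[CH2:5])/[CH:9]=[CH:3]\c1ccccc1`.

As drawn, from left to right, this step is a retro-hetero-Diels-Alder loss of carbon dioxide from a 3,6-dihydro-2-pyranone to a diene.

I read the drawing atom by atom. The ring of the reactant has six atoms. O2 sits between C3 and C6. C6 carries the exocyclic oxygen. C5 is a methylene carbon between C6 and C7. C7 bears the chlorine and is double-bonded to C9. C9 connects to C3. C3 bears the phenyl group. Two bonds break: C5-C6 and C3-O2. C5-C7 rises to a double bond. C9-C3 rises to a double bond as well. O2-C6 rises to a double bond, and C7-C9 drops to a single bond. C6 and O2 leave inside carbon dioxide. The other atoms stay in the chlorinated diene. That much is on the page, and I commit to it.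

Now the forecaster's reasoning. The forecaster reasoned that the two breaking bonds would differ. It reasoned that the phenyl group on C3 would stabilize any positive or radical character there. It judged the ester oxygen to be a good leaving partner. It expected C3-O2 to be the more stretched bond at the transition state. The forecaster thought that C5-C6 would stretch less, and it reasoned that a methylene carbon joined to a carbonyl carbon would get no special stabilization. It guessed a length for each of the two bonds.

Then the height of the climb. The forecaster assumed that the cyclic transition state would gain modest stabilization. It assumed that entropy would help the free energy a little at room temperature. It expected the phenyl group to bring the barrier down somewhat. It guessed a single figure for the free energy barrier.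

Last, the look of the transition state. The forecaster judged that considerable bond extension would balance still-incomplete product formation, and it concluded that the transition state would be central.

That is the forecast. I go to the calculation and take one item at a time.

The carbon-carbon bond comes up now. The optimised reactant has C5-C6 measuring 1.53 Å at the reactant end of the path. The saddle point has C5-C6 measuring 1.76 Å at the transition state. The forecast of 1.95 Å for C5-C6 came out 0.19 Å too long.

Then the carbon-oxygen bond. The reactant holds C3-O2 measuring 1.45 Å at the reactant end of the path. The saddle point holds C3-O2 measuring 2.28 Å at the transition state. The forecast of 2.15 Å for C3-O2 came out 0.13 Å too short, which counts as a hit.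

Lengths are one measure. Bond orders are the other. By bond order is meant the Wiberg bond order in the IAO basis, by charge the IAO charge, at B3LYP-D3(BJ)/def2-SVP. At the saddle point the two breaking bonds stand at a C5-C6 bond order of 0.62 at the transition state and a C3-O2 bond order of 0.21. What of the bonds that gain order? There I read a C5-C7 bond order of 1.25, a C9-C3 bond order of 1.42 and an O2-C6 bond order of 1.52. The bond in the middle of the diene stands at a C7-C9 bond order of 1.41.

How far has each breaking bond come? C5-C6 has made 34% of its change in bond order. C3-O2 has made 77% of its change in bond order. The two breaking bonds have made 56% of their change in bond order on average. So to the question of where the saddle point sits: the blind forecast that the transition state would be central holds: this is a central transition state.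

What about the sequence along the path? Along the path the bonds change in one stage. Along the path C5-C6 lags behind C3-O2. The calculation puts a number on this too, a synchronicity of 0.62 at the transition state.

Charges next, each atom from one end to the saddle point. O2 carries -0.33 e on O2 at the reactant end of the path and then -0.47 e on O2 at the transition state. C6 carries 0.52 e on C6 at the reactant end of the path and then 0.54 e on C6 at the transition state.

The geometry is done. I turn to the energy. The level is ωB97M-V/def2-TZVP//B3LYP-D3(BJ)/def2-SVP in the gas phase and the energies are given in free energy (harmonic, 1 atm), unless something else is named; a barrier is counted from the minimum at the reactant end of the path. Across the whole step the calculation gives a -6.0 kcal/mol reaction energy in free energy (harmonic, 1 atm) between the minima at the two ends of the path at ωB97M-V/def2-TZVP//B3LYP-D3(BJ)/def2-SVP in the gas phase. How high is the climb? It comes out as a barrier of 42.2 kcal/mol in free energy (harmonic, 1 atm) above the minimum at the reactant end of the path at ωB97M-V/def2-TZVP//B3LYP-D3(BJ)/def2-SVP in the gas phase. The blind forecast of 36.0 kcal/mol for the barrier in free energy (harmonic, 1 atm) above the minimum at the reactant end of the path at ωB97M-V/def2-TZVP//B3LYP-D3(BJ)/def2-SVP in the gas phase came out 6.2 kcal/mol too low.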